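`C[C:9](=[O:10])[CH:8]=[C:3]=[O:5].C1CC1[C:1]#[CH:4]`

The bonds to make are O10-C4 and C3-C1, in the reaction `C[C:9](=[O:10])[CH:8]=[C:3]=[O:5].C1CC1[C:1]#[CH:4]>>C[c:9]1[o:10][cH:4][c:1](C2CC2)[c:3](=[O:5])[cH:8]1`. As drawn, from left to right, this step is a [4+2] cycloaddition of an alpha-oxoketene with an alkyne to a 4H-pyran-4-one.

Take the partners one at a time. In the ketene `C[C:9](=[O:10])[CH:8]=[C:3]=[O:5]` a methyl group stands on C9, and C9 also carries the carbonyl oxygen O10. C9 is joined to C8, which bears one hydrogen, and C8 is joined by a double bond to C3. C3 carries nothing but O5, also by a double bond, and this is the ketene end of the molecule. The alkyne `C1CC1[C:1]#[CH:4]` is a terminal one: C4 bears a hydrogen, C1 bears a cyclopropyl group, and a triple bond joins the two. The cyclopropyl ring stays whole through the step and so does the methyl group.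

Now join the pieces of the skeleton up. The carbonyl oxygen O10 goes onto C4, the end of the alkyne that bears hydrogen. The central ketene carbon C3 goes onto C1, the end that bears the cyclopropyl group. Two bonds form, O10-C4 and C3-C1, and no bond breaks in the drawing. Everything else is a change of bond order along the chain. O10-C9 drops to a single bond, and C9-C8 rises to a double bond. C8-C3 drops to a single bond. C4-C1 drops to a double bond. C3-O5 is drawn double in the ketene and double again in the product, where it is a ring ketone.

The product is `C[c:9]1[o:10][cH:4][c:1](C2CC2)[c:3](=[O:5])[cH:8]1`. It has a six-membered ring with one oxygen in it. Walking round that ring gives O10, C4, C1, C3, C8, C9 and back to O10.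

Now look at what the reacting atoms bear. Of the four atoms that take a new bond, C1 alone carries a carbon group, the cyclopropyl ring, and in the product that group stands right next to the ketone carbon C3. C4 carries its hydrogen, C3 carries O5, and O10 carries only C9. The methyl group stands on C9, one atom away from O10, and C8 keeps its hydrogen.

Energies are electronic, at B3LYP-D3(BJ)/def2-SVP in the gas phase, counted from the complex of the two partners; how far a bond has come means the share made of its change in Wiberg bond order between the path's two ends. The step has a barrier of 21.9 kcal/mol and a reaction energy of -57.0 kcal/mol. At the saddle point O10-C4 measures 2.17 Å (bond order 0.20) and C3-C1 measures 2.17 Å (bond order 0.29). 23%: so far, on the mean, the two forming bonds have come at the saddle point; over 286 steps of the class, computed alike, the median is 24%, and the middle eight tenths run from 15% to 27%: this step lies inside that span. Cut in two at their median reaction energy, -58.4 kcal/mol, these steps part so: the more downhill half has its saddle points at a median of 23%, the other half at 25%: in this class the bonds have come less far at the saddle points of the more downhill steps; this step is of the less downhill half. Beside two other classes computed alike, from the most downhill on, each with its median reaction energy and the median of how far the bonds have come at its saddle points: this step's class, 286 steps: -58.4 kcal/mol, 24%; a 1,3-dipolar cycloaddition of an azide to an alkene, 470 steps: -20.4 kcal/mol, 35%; a loss of dinitrogen from a diazirine to a carbene, 58 steps: +3.0 kcal/mol, 39%. Of every 100 steps of this step's class 0 have the bond in O10-C4's place further along at the saddle point, 66 the one in C3-C1's place, and in 34 the two are level or no call can be made; for this step no call can be made. Eight of ten or more of the steps of this step's class keep within 9 points of its median; allow for as much on a next step of the class; less far the more downhill that next step is. At the more reliable ωB97M-V/def2-TZVP the median reaction energy for the loss of dinitrogen from a diazirine to a carbene would be about -2 kcal/mol in place of +3.0 kcal/mol, so over half of the steps counted for it are downhill, not uphill.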